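Question: which bonds change in this rearrangement of one molecule, and where does its barrier stand among steps of its kind? As drawn, `C=[N:6][C@H:3](C)[C@@H:1](N)[OH:4]>>C=[N:6][C@@H:1](N)[C@H:3](C)[OH:4]` starts with a hydroxyl group and an amino group on C1, and with a methyl group and an imine nitrogen, N6, on the neighbouring carbon C3. In this step a carbon-nitrogen bond forms, a carbon-oxygen bond forms, a carbon-nitrogen bond breaks and a carbon-oxygen bond breaks; the steps of its class, steps that start from one molecule, taken from two public data sets and computed anew, all share this pattern of bonds between the same elements. For the class it counts which bonds change and which of them share an atom, nothing else in the molecule; no member has more than 10 non-hydrogen atoms. The reactant is an open chain. Its methylene end is doubly bonded to N6, and N6 has a single bond to C3. C3 has one hydrogen besides its methyl group; C1 has one hydrogen besides its two heteroatoms, the hydroxyl oxygen O4 and the amino nitrogen. O4 carries one hydrogen and is bonded to a single carbon, C1. Both C1 and C3 are drawn as stereocentres. At C1, the C1-O4 bond breaks and the C1-N6 bond forms; at C3, the C3-N6 bond breaks and the C3-O4 bond forms. At the saddle point the reacting atoms C1, C3, O4 and N6 form a ring of four atoms. New in the product are the bonds C1-N6 and C3-O4: C1 now bears two nitrogens, N6 and the amino nitrogen, and C3 bears the hydroxyl group beside its methyl group. Both barriers are electronic energies in the gas phase, counted from the minimum at the reactant end of the path, on geometries from B3LYP-D3(BJ)/def2-SVP. +5.7 kcal/mol: by so much this step's barrier moves from B3LYP-D3(BJ)/def2-SVP, 84.2 kcal/mol, to ωB97M-V/def2-TZVP, 89.9 kcal/mol. The 107 steps of its class computed alike show +1.4 kcal/mol in the median for that change, eight of ten between -1.9 kcal/mol and +6.9 kcal/mol: this step lies inside that span. Here the allowance outweighs the class's median move, +1.4 kcal/mol; the barrier at ωB97M-V/def2-TZVP of a next step computed alike is estimated by its barrier at B3LYP-D3(BJ)/def2-SVP with the class's median added, give or take 5.5 kcal/mol: it held in eight of ten or more of these steps. This step's own barriers, 84.2 kcal/mol at B3LYP-D3(BJ)/def2-SVP and 89.9 kcal/mol at ωB97M-V/def2-TZVP, differ by 5.7 kcal/mol; with the median added the sum reads 85.6 kcal/mol and misses by 4.3 kcal/mol: within the allowance. This step is itself among the 107 steps counted.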